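`C[N+:3](=[CH2:4])[N-:1]C(=O)C(F)(F)F.FC(F)(F)C[C:9]#[CH:8]>>C[N:3]1[CH2:4][CH:8]=[C:9](CC(F)(F)F)[N:1]1C(=O)C(F)(F)F`

`C[N+:3](=[CH2:4])[N-:1]C(=O)C(F)(F)F.COC(=O)OC[C:9]#[CH:8]>>COC(=O)OC[C:9]1=[CH:8][CH2:4][N:3](C)[N:1]1C(=O)C(F)(F)F`

The two reactions drawn here belong to one class: read from left to right, each is a 1,3-dipolar cycloaddition of an azomethine imine to an alkyne.

The trifluoromethyl member and the methoxycarbonyloxy member start from the same azomethine imine. Its chain runs from a methylene end, C4, through N3, which carries a methyl group and the formal positive charge, to N1, which carries the formal negative charge and a trifluoroacetyl group. C4 and N3 are joined by a double bond. The partner in each reaction is a terminal alkyne: C8 is the carbon with the hydrogen, C9 is the inner carbon, and C8-C9 is the triple bond.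

The same changes happen in both reactions. Two bonds form, C4-C8 and N1-C9, joining the methylene end of the imine to the terminal alkyne carbon and N1 to the inner one. C4-N3 drops to a single bond, and C8-C9 is a double bond in the product. Nothing leaves either molecule.

The one difference lies in the side chain of the alkyne. In both members C9 carries a methylene group, and that methylene holds the varied group: a trifluoromethyl group in the trifluoromethyl member, a methoxycarbonyloxy group in the methoxycarbonyloxy member. This group stands on no reacting atom but on a neighbour of one, with the methylene carbon between it and C9.

Each product is a five-membered ring with two neighbouring nitrogens and one carbon-carbon double bond. The ring carries the methyl group and the trifluoroacetyl group on its nitrogens, and the side chain with the varied group on one carbon of the double bond.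

No lower barrier is named where the two lie within 1.0 kcal/mol; every barrier below is an electronic energy at B3LYP-D3(BJ)/def2-SVP; both media use one set of geometries, optimised in the gas phase; the two barriers have the same kind of zero: the separated molecules.

The trifluoromethyl member's barrier stands at 7.8 kcal/mol and the methoxycarbonyloxy member's at 6.2 kcal/mol in the gas phase, a gap of 1.6 kcal/mol with the methoxycarbonyloxy member as the lower.

In a conductor-like polarizable continuum model of toluene the barrier is 9.9 kcal/mol for the trifluoromethyl member and 8.6 kcal/mol for the methoxycarbonyloxy member: the two lie 1.3 kcal/mol apart, and the methoxycarbonyloxy member has the lower barrier.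

Set against the gas phase, the conductor-like model of toluene moves the trifluoromethyl member's barrier by +2.1 kcal/mol and the methoxycarbonyloxy member's by +2.4 kcal/mol; the methoxycarbonyloxy member's barrier less the trifluoromethyl member's makes a gap of -1.6 kcal/mol before the change and of -1.3 kcal/mol after, a move of 0.3 kcal/mol.

For the 150 pairs counted in this class, which 171 reactions make up, the sizes of the moves have these medians: 1.8 kcal/mol for a barrier, 0.3 kcal/mol for a gap; for eight of ten gaps the move is 0.7 kcal/mol or less; of the 104 pairs whose gap is called in the gas phase, the order in the conductor-like model of toluene is the same in 92, the reverse in none and too close to call in 12; this pair is one of those counted.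

Should a further pair of this class come up, the estimate of the gap in the conductor-like model of toluene is the gap in the gas phase, to within 0.7 kcal/mol in eight cases of ten; the barriers themselves move at least twice as far: 1.8 kcal/mol in the median against 0.3 kcal/mol; the 0.7 kcal/mol comes from the spread of the gaps' moves and says nothing of the error of the continuum model.

This pair's own move of the gap, 0.3 kcal/mol, lies within the 0.7 kcal/mol that covers eight cases of ten; the methoxycarbonyloxy member has the lower barrier in the gas phase and in the conductor-like model of toluene alike: the order holds.

How often such an estimate holds was counted on some computed cases of the class; for further cases it may hold less often.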